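At the reactant end of the path every bond stands as drawn in the two partners, `[CH2-][N+]#CC` and `C=COC(=O)OC`. With labels on the reacting atoms, the step is `C[C:6]#[N+:3][CH2-:1].COC(=O)O[CH:9]=[CH2:2]>>COC(=O)O[C@H:9]1[CH2:1][N:3]=[C:6](C)[CH2:2]1`. The step drawn here, read from left to right, is a 1,3-dipolar cycloaddition of a nitrile ylide to an alkene.

Take the nitrile ylide atom by atom. C1 is a methylene end and bears the formal negative charge. It is bonded to N3, which bears the formal positive charge and is joined by a triple bond to C6, and C6 carries a methyl group. The ends of this three-atom chain are C1 and C6. In the alkene, C9 and C2 are joined by a double bond. C2 is a methylene end, while C9 carries one hydrogen and the oxygen of a methyl carbonate group, whose own bonds stay as drawn throughout the step.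

The product, `COC(=O)O[C@H:9]1[CH2:1][N:3]=[C:6](C)[CH2:2]1`, holds a five-membered ring of four carbons and one nitrogen, with the carbonate group on one ring carbon and the methyl group on another. The changes can be followed through lengths and bond orders; by bond order is meant the Wiberg bond order in the IAO basis. Two bonds form, C6-C2 and C1-C9, and they close the ring. C2-C9 drops to a single bond, and N3-C6 drops to a double bond. Each end of the chain thus meets one alkene carbon, C1 meeting C9 and C6 meeting C2, and N3 stands in the ring between C1 and C6. Unless something else is named, an energy here is an electronic energy at B3LYP-D3(BJ)/def2-SVP in the gas phase, and a barrier is counted from the complex of the two partners.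

The atoms to watch are the pair C6 and C2 and the pair C1 and C9: at 25% of the stretch of the path in which the bonds change the electronic energy at B3LYP-D3(BJ)/def2-SVP in the gas phase is 9.6 kcal/mol above the complex of the two partners, with C6-C2 at 2.59 Å (bond order 0.12), C1-C9 at 2.73 Å (0.11).

Where on this path does the transition state lie? The transition state comes at 42% of the stretch of the path in which the bonds change. The climb to it is a barrier of 11.3 kcal/mol above the complex of the two partners, in electronic energy at B3LYP-D3(BJ)/def2-SVP in the gas phase. Beside it stands a barrier of 11.8 kcal/mol above the complex of the two partners, in electronic energy at ωB97M-V/def2-TZVP//B3LYP-D3(BJ)/def2-SVP in the gas phase.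

How far have the two forming bonds come at the transition state? At the transition state the two forming bonds stand, on average, at 24% of their change in bond order; under 40% counts as early and over 60% as late, so it is early; the per cent of the stretch measures something else, the place on the way.

Do C1-C9 and C6-C2 change together or one after the other? Along the path C1-C9 and C6-C2 change together. The path runs in one stage.

The bonds to read once more are C1-C9 and C6-C2: at 97% of the stretch of the path in which the bonds change the electronic energy at B3LYP-D3(BJ)/def2-SVP in the gas phase is 45.7 kcal/mol below the complex of the two partners, with C6-C2 at 1.75 Å (bond order 0.91), C1-C9 at 1.70 Å (0.92). At 97% of that stretch the path is not yet at its end: the energy there lies 19.2 kcal/mol above the minimum at the product end of the path. The step comes out with a reaction energy of -64.9 kcal/mol between the minima at the two ends of the path, in electronic energy at B3LYP-D3(BJ)/def2-SVP in the gas phase. This step's reaction energy is better taken from ωB97M-V/def2-TZVP, which on the same geometries gives -74.6 kcal/mol.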